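Which bonds have to be made, and which have to change, in `CCC(=O)c1ccc([C:4]#[N+:6][S-:7])cc1.Cl[C:3]#[CH:5]>>CCC(=O)c1ccc(-[c:4]2[n:6][s:7][cH:5][c:3]2Cl)cc1`? Two bonds form here: C4-C3 and S7-C5. The step drawn here, read from left to right, is a 1,3-dipolar cycloaddition of a nitrile sulfide to an alkyne.

Let us go through it atom by atom, and you can keep the drawing in front of you. Start with the nitrile sulfide, `CCC(=O)c1ccc([C:4]#[N+:6][S-:7])cc1`. What do you see at its reacting atoms? C4 is joined to N6 by a triple bond, and S7 is bonded to N6 at the far end of the chain. N6 carries the formal positive charge and S7 the formal negative one. N6 and S7 bear no further group. C4 bears a benzene ring, and that ring carries a propanoyl group para to C4.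

Now the other molecule, the alkyne `[CH:5]#[C:3]Cl`. It has just two carbons, C3 and C5, joined by a triple bond. C3 bears a chlorine atom and C5 bears a hydrogen atom. The two ends of this alkyne differ, so you have to ask which end goes where. What does the drawing tell you? C3, the carbon with the chlorine, is joined to C4, the carbon with the benzene ring. C5, the carbon with the hydrogen, is joined to S7.

What happens to the two triple bonds? Neither of them breaks. C4-N6 and C3-C5 are drawn as triple bonds on the left and as ring bonds on the right, so each of them gives up bond order and both atoms stay joined.

And what do you get? The product is `CCC(=O)c1ccc(-[c:4]2[n:6][s:7][cH:5][c:3]2Cl)cc1`, which has a five-membered ring made of three carbons, one nitrogen and one sulfur. Where do those ring atoms come from? C4, N6 and S7 come from the nitrile sulfide, and C3 and C5 come from the alkyne. The formal charges of the nitrile sulfide are gone from the drawing. In the new ring, C3 with its chlorine stands next to C4 with its benzene ring, and C5 with its hydrogen stands next to S7. The propanoyl group is drawn the same on both sides of the arrow.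

How far a bond has come means the share that it has made of its change in Wiberg bond order between the path's two ends; energies are electronic, at B3LYP-D3(BJ)/def2-SVP, in the gas phase, counted from the complex of the two partners. This step's barrier is 15.7 kcal/mol and its reaction energy -76.9 kcal/mol. The saddle point has C4-C3 at 2.38 Å (bond order 0.21) and S7-C5 at 2.67 Å (bond order 0.25). At the saddle point the two forming bonds have come 19% of their way on the mean; its class, 205 steps computed alike, has a median of 18%, with eight of ten from 16% to 20%: this step lies at the upper edge of that span, within a point of its end. Cut in two at their median reaction energy, -75.4 kcal/mol, these steps part so: the more downhill half has its saddle points at a median of 17%, the other half at 19%: in this class the bonds have come less far at the saddle points of the more downhill steps; this step is of the more downhill half. Its class beside two others computed alike, in the order of their median reaction energies; each gives that median and the median of how far the bonds have come at the saddle points: this step's own class, 205 steps: -75.4 kcal/mol, 18%; 614 steps of the kind a hetero-Diels-Alder reaction of a diene with a heterodienophile: -15.4 kcal/mol, 43%; 49 steps of the kind a loss of carbon monoxide from a pyrrole-2,3-dione to an imidoylketene: +39.7 kcal/mol, 75%. A next step of this step's class has 2 points to allow for around the class's median: eight of ten or more of its steps keep within that; less far the more downhill that next step is. This step's reaction energy is better taken from ωB97M-V/def2-TZVP, which on the same geometries gives -85.6 kcal/mol. At ωB97M-V/def2-TZVP the median reaction energy for this step's class would be about -83 kcal/mol in place of -75.4 kcal/mol. At ωB97M-V/def2-TZVP the median reaction energy for the loss of carbon monoxide from a pyrrole-2,3-dione to an imidoylketene would be about +31 kcal/mol in place of +39.7 kcal/mol.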